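In `N#CC[C:3]1(CC#N)[CH:6]=[CH:2][CH:7]=[CH:9][CH2:10][S:5]1(=O)=O>>N#CC[C:3](CC#N)=[CH:6]/[CH:2]=[CH:7]\[CH:9]=[CH2:10].O=[S:5]=O`, which bonds have to be made and broken, beginning with C3-S5 and C10-S5?

The step drawn here, read from left to right, is a cheletropic loss of sulfur dioxide from a 2,7-dihydrothiepine 1,1-dioxide to a hexa-1,3,5-triene whose middle double bond is cis along the chain.

C3-S5 and C10-S5 break, and S5 leaves the carbon framework with its two oxygens. No bond joins two atoms that stand unbonded on the left.

On the left stands a single molecule, a seven-membered ring of one sulfur and six carbons. S5 carries two oxygens, each drawn with a double bond, and its two ring neighbours are C3 and C10. C3 carries two cyanomethyl groups, each a methylene bearing a cyano group, and it has no hydrogen. C10 is a ring methylene with two hydrogens. Between C3 and C10 run C6, C2, C7 and C9, each bearing one hydrogen. The ring has double bonds at C6-C2 and C7-C9, while C3-C6, C2-C7 and C9-C10 are drawn single.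

On the right stand two separate molecules. One is sulfur dioxide, in which S5 has no carbon partner. The other is an open chain of six carbons with C3 at one end and C10 at the other. Along this chain, C3-C6 rises to a double bond, C2-C7 rises to a double bond, and C9-C10 rises to a double bond. C6-C2 drops to a single bond, and C7-C9 drops to a single bond. C10 closes the chain as a methylene end.

The geometries come from B3LYP-D3(BJ)/def2-SVP and stay the same at both levels; the energies are electronic, in the gas phase; by reaction energy is meant the difference between the separate, relaxed molecules of the two sides.

At B3LYP/def2-SVP this step's reaction energy is -6.1 kcal/mol; at B3LYP-D3(BJ)/def2-SVP it is 8.4 kcal/mol; that is a shift of +14.5 kcal/mol; the two levels give the reaction energy opposite signs.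

In this class, with 137 steps counted, the same change of level shifts the reaction energy by +8.9 kcal/mol in the median, by +8.4 kcal/mol to +9.9 kcal/mol in eight of ten; among those counted, this step lies over that span.

For a further step of this class, the class's rule gives its reaction energy at B3LYP-D3(BJ)/def2-SVP as the one at B3LYP/def2-SVP plus 8.9 kcal/mol, usually to within 1.0 kcal/mol (how far the span above reaches from its median); the margin is on the shift between the two levels alone, not on how accurate either level is.

This step by the rule: -6.1 kcal/mol plus 8.9 kcal/mol comes to 2.8 kcal/mol, against 8.4 kcal/mol at B3LYP-D3(BJ)/def2-SVP, 5.6 kcal/mol away, outside the margin.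

How often such an estimate holds was counted on some computed cases of the class; for further cases it may hold less often.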